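`C[S:7][O:4][C:6](C)(C)[C:2]#[C:1]C1OCCO1`

The ring in which the bonds change has five atoms, S7, O4, C6, C2 and C1, and it belongs to this step: `C[S:7][O:4][C:6](C)(C)[C:2]#[C:1]C1OCCO1>>C[S@@:7](=[O:4])[C:1](C1OCCO1)=[C:2]=[C:6](C)C`. The step drawn here, read from left to right, is a [2,3]-sigmatropic rearrangement of a propargylic sulfenate to an allenyl sulfoxide.

Walk round the ring from the sulfur. In the reactant S7 carries a methyl group and a single bond to O4. O4 is bonded to C6, C6 carries two methyl groups and the alkyne carbon C2, and C2 is triply bonded to C1. On C1 hangs a five-membered ring with two oxygen atoms, and that ring looks the same on both sides of the arrow. Now read the product. C1-S7 forms and C6-O4 breaks, so the sulfur ends up on the other end of the alkyne, and O4 is drawn doubly bonded to S7. The carbons change as well: C1-C2 goes from triple as drawn to double as drawn, and C2-C6 rises to a double bond. That leaves C1, C2 and C6 as an allene chain.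

What do I need to pin down? How high is the saddle point of this step? How far does that height move when the energy method changes on identical structures? Where does the step end relative to its start?

Convention for these notes first: here the level is ωB97M-V/def2-TZVP//B3LYP-D3(BJ)/def2-SVP in the gas phase, energies are told in electronic energy and a barrier is measured from the reactant at its lowest located minimum, save where something else is named. This saddle point has a 20.4 kcal/mol barrier at ωB97M-V/def2-TZVP//B3LYP-D3(BJ)/def2-SVP in the gas phase, in electronic energy, above the reactant at its lowest located minimum.

That is one number among several for one and the same saddle point, and I want the others beside it. Keeping the structures of the saddle point and of the minima on both sides as B3LYP-D3(BJ)/def2-SVP gave them, the barrier in electronic energy above the reactant at its lowest located minimum in the gas phase is 18.6 kcal/mol at B3LYP-D3(BJ)/def2-SVP, 17.2 kcal/mol at B3LYP-D3(BJ)/6-31G(d), 13.6 kcal/mol at B3LYP-D3(BJ)/def2-TZVP, 24.7 kcal/mol at ωB97X-D/def2-SVP and 20.4 kcal/mol at ωB97M-V/def2-TZVP.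

Three shifts are worth writing out, each counted against the level that made the geometries. Taking them one by one, set against B3LYP-D3(BJ)/def2-SVP, B3LYP-D3(BJ)/6-31G(d)//B3LYP-D3(BJ)/def2-SVP lowers the barrier, counted from the reactant at its lowest located minimum, by 1.4 kcal/mol; both barriers are in electronic energy in the gas phase. Next, set against B3LYP-D3(BJ)/def2-SVP, B3LYP-D3(BJ)/def2-TZVP//B3LYP-D3(BJ)/def2-SVP lowers the barrier, counted from the reactant at its lowest located minimum, by 5.0 kcal/mol; both barriers are in electronic energy in the gas phase. And the third: set against B3LYP-D3(BJ)/def2-SVP, ωB97X-D/def2-SVP//B3LYP-D3(BJ)/def2-SVP raises the barrier, counted from the reactant at its lowest located minimum, by 6.1 kcal/mol; both barriers are in electronic energy in the gas phase.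

Last come the continuum media, four models in all. Starting with the first, the barrier, counted from the reactant at its lowest located minimum, moves by 0.3 kcal/mol on the way from the gas phase into a conductor-like polarizable continuum model of acetonitrile, at B3LYP-D3(BJ)/def2-SVP, in electronic energy: the two values count as about the same. Its partner model gives this: the barrier, counted from the reactant at its lowest located minimum, moves by 0.3 kcal/mol on the way from the gas phase into the SMD (solvation model based on density) continuum model of acetonitrile, at B3LYP-D3(BJ)/def2-SVP, in electronic energy: the two values count as about the same. Changing the medium, the barrier, counted from the reactant at its lowest located minimum, moves by 0.1 kcal/mol on the way from the gas phase into a conductor-like polarizable continuum model of toluene, at B3LYP-D3(BJ)/def2-SVP, in electronic energy: the two values count as about the same. For the remaining model, the barrier, counted from the reactant at its lowest located minimum, moves by 0.0 kcal/mol on the way from the gas phase into the SMD (solvation model based on density) continuum model of toluene, at B3LYP-D3(BJ)/def2-SVP, in electronic energy: the two values count as about the same.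

Where does the step lead? The step has a reaction energy of 4.7 kcal/mol at B3LYP-D3(BJ)/def2-SVP in the gas phase, in electronic energy, between the minima at the two ends of the path. It also has a reaction energy of -3.4 kcal/mol at ωB97M-V/def2-TZVP//B3LYP-D3(BJ)/def2-SVP in the gas phase, in electronic energy, between the minima at the two ends of the path.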